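`C/[N+:4]([CH2-:2])=[CH:3]\C#N.C1CC1[CH:5]=[CH2:1]>>C[N:4]1[CH2:2][CH2:1][C@H:5](C2CC2)[C@@H:3]1C#N`

`C/[N+:4]([CH2-:2])=[CH:3]\C#N.C[CH:5]=[CH2:1]>>C[N:4]1[CH2:2][CH2:1][C@H:5](C)[C@@H:3]1C#N`

One class holds both reactions shown: taken from left to right as drawn, either one is a 1,3-dipolar cycloaddition of an azomethine ylide to an alkene.

The left-hand side of both the cyclopropyl member and the methyl member holds the same azomethine ylide, `[CH2-:2]/[N+:4](C)=[CH:3]/C#N`. In it, N4 bears a methyl group and a formal positive charge; it is bonded to the methylene end C2, which carries the formal negative charge, and doubly bonded to C3, which bears the cyano group. Beside the ylide stands an alkene with the double bond C5-C1, in which C1 is a terminal methylene carbon: `[CH2:1]=[CH:5]C1CC1` in the cyclopropyl member, `[CH2:1]=[CH:5]C` in the methyl member. The right-hand side of each member is a single molecule with a saturated five-membered ring of N4, C2, C1, C5 and C3: `C[N:4]1[CH2:2][CH2:1][C@H:5](C2CC2)[C@@H:3]1C#N` and `C[C@H:5]1[CH2:1][CH2:2][N:4](C)[C@H:3]1C#N`. Two bonds are new in both members, C3-C5 and C2-C1. C5-C1 drops to a single bond, the carbon-nitrogen double bond of the ylide is drawn as a single bond, and the formal charges are gone. No pair of labelled atoms bonded on the left-hand side is parted on the right-hand side. The one group changed from one member to the other stands on C5: a cyclopropyl group in the cyclopropyl member, a methyl group in the methyl member. C5 is an alkene carbon on the left-hand side and the ring carbon bonded to C1 and C3 on the right-hand side. On either side the group is attached directly to this atom, one whose bonds change.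

Right-hand side less left-hand side, taken between the separate, relaxed molecules of the two sides: that is either member's reaction energy; the structures of reactants and products were optimised once, at B3LYP-D3(BJ)/def2-SVP, and both levels use them; only the level changes; the reaction energies stay electronic and in the gas phase; two reaction energies within 1.0 kcal/mol of each other are too close to call; otherwise the more negative one is named as the lower.

The reaction energies at M06-2X/def2-TZVP are -60.5 kcal/mol (the cyclopropyl member) and -59.0 kcal/mol (the methyl member); the cyclopropyl member's reaction energy is the lower of the two, by 1.5 kcal/mol.

At ωB97M-V/def2-TZVP, -65.3 kcal/mol is computed as the reaction energy of the cyclopropyl member, -63.6 kcal/mol as that of the methyl member: the cyclopropyl member is lower in reaction energy by 1.7 kcal/mol.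

The methyl member's reaction energy less the cyclopropyl member's equals the energy of an exchange on paper, in which the methyl member's reaction runs forwards and the cyclopropyl member's backwards.

The shifts from M06-2X/def2-TZVP to ωB97M-V/def2-TZVP are -4.8 kcal/mol (the cyclopropyl member) and -4.6 kcal/mol (the methyl member): the difference goes from +1.5 kcal/mol to +1.7 kcal/mol, a change of 0.2 kcal/mol.

Within the class (603 counted pairs from 487 reactions), 0.3 kcal/mol is the median size of a difference's change, 4.4 kcal/mol that of a reaction energy's shift; in eight pairs out of ten the change is 0.7 kcal/mol or less; for the 473 pairs that can be ranked at M06-2X/def2-TZVP, the ranking at ωB97M-V/def2-TZVP is the same in 445, reversed in none and too close to call in 28; the pairs counted for the class include this pair.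

For a pair of the class that was not counted, the difference at M06-2X/def2-TZVP is kept as the estimate at ωB97M-V/def2-TZVP, with 0.7 kcal/mol either way covering eight cases out of ten; of the 473 ranked pairs the ranking survives in 445; one reaction energy alone shifts by 4.4 kcal/mol in the median, at least double the 0.3 kcal/mol of a difference; agreement between the two settings is counted; the accuracy of either level is a separate matter.

For this pair the rule is off by 0.2 kcal/mol, a miss within the 0.7 kcal/mol that covers eight pairs in ten; the cyclopropyl member stays the lower member, at M06-2X/def2-TZVP and at ωB97M-V/def2-TZVP.

How often such an estimate holds was counted on some computed cases of the class; for further cases it may hold less often.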